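Question: in the step `COC(=O)[CH:5]=[N+:1]=[N-:4].C[C:7](C)=[N:9]C(F)(F)F>>COC(=O)[C@@H:5]1[N:1]=[N:4][N:9](C(F)(F)F)[C:7]1(C)C`, which bonds change between the labelled atoms, and how high is its barrier?

C5 of the diazo compound `COC(=O)[CH:5]=[N+:1]=[N-:4]` carries one hydrogen and a methyl ester group, attached through the carbonyl carbon of the ester. From C5 a chain of two nitrogens runs on to N1, which bears a formal positive charge, and ends at N4, which bears a formal negative charge. C7 of the imine `C[C:7](C)=[N:9]C(F)(F)F` carries two methyl groups, and N9, at the other end of the double bond, carries a trifluoromethyl group. The step drawn here, read from left to right, is a 1,3-dipolar cycloaddition of a diazo compound to an imine.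

The two ends of the three-atom chain, C5 and N4, are the atoms that meet the imine. C5-C7 forms between the carbon with the ester group and the carbon with the two methyl groups. N4-N9 forms between the terminal nitrogen of the diazo unit and the nitrogen with the trifluoromethyl group. C5-N1 drops to a single bond, and C7-N9 drops to a single bond. N1-N4 is drawn as a double bond in both the diazo compound and the product. At the saddle point the reacting atoms form a ring of five atoms.

The product `COC(=O)[C@@H:5]1[N:1]=[N:4][N:9](C(F)(F)F)[C:7]1(C)C` has a new ring of five atoms, closed by C5-C7 and N4-N9, and all its atoms are formally neutral. C5 is now a stereocentre as drawn, C7 now bears four neighbours, and N9 now bears three single bonds.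

Electronic energies in the gas phase, barriers from the separated molecules; both levels on geometries from B3LYP-D3(BJ)/def2-SVP. This step's barrier reads 22.9 kcal/mol at M06-2X/def2-TZVP and 20.5 kcal/mol at ωB97M-V/def2-TZVP, a move by -2.4 kcal/mol. Of its class 46 steps are computed alike: for them that move has a median of -1.7 kcal/mol, and eight of ten lie between -2.4 kcal/mol and -0.9 kcal/mol: this step lies at the lower edge of that span. For a next step of this class computed alike: add the class's median to the barrier at M06-2X/def2-TZVP and allow for 0.8 kcal/mol: in eight of ten or more of these steps the sum lay that near the barrier at ωB97M-V/def2-TZVP. For this step the sum is 21.2 kcal/mol and the barrier at ωB97M-V/def2-TZVP 20.5 kcal/mol: 0.7 kcal/mol apart, within the allowance; without the median added the miss is 2.4 kcal/mol; this step is itself among the 46 steps counted.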